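The ring of atoms in which the bonds change is where I start, and the drawing gives it: `CC(=O)/[CH:6]=[N+:8](/C)[O-:3].CO[C:5]#[CH:7]>>CO[C:5]1=[CH:7][O:3][N:8](C)[C@@H:6]1C(C)=O`. At the saddle point that ring holds five atoms: O3, N8 and C6 of the one molecule, C5 and C7 of the other. As drawn, from left to right, this step is a 1,3-dipolar cycloaddition of a nitrone to an alkyne. Two bonds form, C6-C5 and O3-C7. Reading the labels, C6 is the carbon that carries the acetyl group and a hydrogen, C5 is the alkyne carbon with the methoxy group, and C7 is the alkyne carbon with the hydrogen. C6-N8 drops to a single bond, and the triple bond C5-C7 ends as a double bond in the product. N8 keeps its methyl group, and the formal charges on N8 and O3 are gone from the drawing of the product.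

Any barrier I read for this step belongs to a level. Here the saddle point and the minima on both sides were optimised at B3LYP-D3(BJ)/def2-SVP, and each other level is a single point on those structures. How high is the barrier at the level of the geometry? What do the other levels give for it, and what for the reaction energy? How far does each stand from the geometry's own level?

What follows is electronic energy at B3LYP-D3(BJ)/def2-SVP in the gas phase, with each barrier counted from the separated molecules, wherever nothing else is named. To reach the product, the two molecules have to pass a barrier of 9.9 kcal/mol in electronic energy above the separated molecules at B3LYP-D3(BJ)/def2-SVP in the gas phase. The first of the other levels gives a barrier of 17.1 kcal/mol in electronic energy above the separated molecules at B3LYP/def2-SVP//B3LYP-D3(BJ)/def2-SVP in the gas phase. The second has a barrier of 12.4 kcal/mol in electronic energy above the separated molecules at PBE0-D3(BJ)/def2-TZVP//B3LYP-D3(BJ)/def2-SVP in the gas phase. The third comes to a barrier of 13.3 kcal/mol in electronic energy above the separated molecules at M06-2X/6-311+G(d,p)//B3LYP-D3(BJ)/def2-SVP in the gas phase.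

Now the far end of the step, the finished product set against the two starting molecules. At the level of the geometry the calculation has a -49.7 kcal/mol reaction energy in electronic energy between the separate, relaxed molecules of the two sides at B3LYP-D3(BJ)/def2-SVP in the gas phase. The first of the other levels gives a -43.0 kcal/mol reaction energy in electronic energy between the separate, relaxed molecules of the two sides at B3LYP/def2-SVP//B3LYP-D3(BJ)/def2-SVP in the gas phase. For the remaining two, in the same order, the values are a -52.1 kcal/mol reaction energy in electronic energy between the separate, relaxed molecules of the two sides at PBE0-D3(BJ)/def2-TZVP//B3LYP-D3(BJ)/def2-SVP in the gas phase and a -51.2 kcal/mol reaction energy in electronic energy between the separate, relaxed molecules of the two sides at M06-2X/6-311+G(d,p)//B3LYP-D3(BJ)/def2-SVP in the gas phase.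

That leaves the barrier once more, level by level, against the geometry's own level. Taking the levels in the same order, from B3LYP-D3(BJ)/def2-SVP to B3LYP/def2-SVP//B3LYP-D3(BJ)/def2-SVP the barrier, counted from the separated molecules, rises by 7.2 kcal/mol; both barriers are in electronic energy in the gas phase. For the next one, from B3LYP-D3(BJ)/def2-SVP to PBE0-D3(BJ)/def2-TZVP//B3LYP-D3(BJ)/def2-SVP the barrier, counted from the separated molecules, rises by 2.5 kcal/mol; both barriers are in electronic energy in the gas phase. And for the last, from B3LYP-D3(BJ)/def2-SVP to M06-2X/6-311+G(d,p)//B3LYP-D3(BJ)/def2-SVP the barrier, counted from the separated molecules, rises by 3.4 kcal/mol; both barriers are in electronic energy in the gas phase.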